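`C/[CH:6]=[S+:7]/[O-:3].C[C:5]#[C:1]c1ccoc1`

Both reactions share the alkyne `C[C:5]#[C:1]c1ccoc1`, in which C1 carries a furan ring and C5 a methyl group. Both also bring the same three-atom unit to it: C6 doubly bonded to a formally positive S7, and S7 bonded to a formally negative O3. In either case two bonds form, C6-C1 and O3-C5. C6-S7 drops to a single bond, the triple bond C1-C5 becomes a double bond, and a ring of five atoms closes through C6, S7, O3, C5 and C1.

One group differs. It stands on C6, an atom of the new bond C6-C1: a methyl group in `C/[CH:6]=[S+:7]/[O-:3]`, a cyanomethyl group in `N#CC/[CH:6]=[S+:7]/[O-:3]`, where the cyano group is attached one carbon away from C6. What does this one exchange do to the barrier, what to the new bonds at the transition state, and what to the end of the step? Unless something else is named, an energy here is an electronic energy at ωB97M-V/def2-TZVP on geometries from B3LYP-D3(BJ)/def2-SVP in the gas phase, and a barrier is counted from the separated molecules. For this pair of reactions, going from the methyl member to the cyanomethyl member lowers the barrier in electronic energy above the separated molecules at ωB97M-V/def2-TZVP//B3LYP-D3(BJ)/def2-SVP in the gas phase by 1.9 kcal/mol, from 21.4 kcal/mol to 19.5 kcal/mol.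

Now the transition states, member by member. The bond orders are of Wiberg's kind, in the IAO basis, at B3LYP-D3(BJ)/def2-SVP. The exchange was made on C6, and the bond to ask about is C6-C1, set against the other new bond, O3-C5. Which of the two has come further? In the calculation, at the transition state of the methyl member, C6-C1 and O3-C5 are about equally far along. Turning to the cyanomethyl group on C6, at the transition state of the cyanomethyl member, C6-C1 and O3-C5 are about equally far along. Where on the path do these structures stand? The transition state is early in both members. And how do the lengths of the new bonds and the evenness of their formation compare? The two members are about the same in the C6-C1 distance, the O3-C5 distance, the mean share of their change in bond order that the two forming bonds have made and the synchronicity, all at the transition state.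

What remains is the end of the step, the rings `CC1=C(c2ccoc2)[C@H](C)SO1` and `CC1=C(c2ccoc2)[C@@H](CC#N)SO1`. For these two closures, the reaction energy in electronic energy between the separate, relaxed molecules of the two sides at ωB97M-V/def2-TZVP//B3LYP-D3(BJ)/def2-SVP in the gas phase for the cyanomethyl member, -55.7 kcal/mol, is lower than that for the methyl member, -51.4 kcal/mol. The method that supplied the geometries gives barriers of its own: the barrier in electronic energy above the separated molecules at B3LYP-D3(BJ)/def2-SVP in the gas phase for the cyanomethyl member, 9.5 kcal/mol, is lower than that for the methyl member, 11.5 kcal/mol.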